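Which groups sit on the atoms that react in `C[Si](C)(C)C[N:6]=[N+:3]=[N-:8].CO[CH:4]=[CH2:7]>>CO[C@@H:4]1[N:8]=[N:3][N:6](C[Si](C)(C)C)[CH2:7]1`? On the azide, N6 carries a methylene group, and that methylene group carries a trimethylsilyl group. N3 stands in the middle of the nitrogen chain with a formal positive charge, and N8 is the bare terminal nitrogen with a formal negative charge. On the alkene, C4 bears a methoxy group, while C7 is a methylene end with no substituent.

Which bonds have to change between the two sides? Two bonds form, N6-C7 and N8-C4. C7-C4 drops to a single bond, and so does N6-N3. In the drawn product a five-membered ring closes through C4, N8, N3, N6 and C7, with the methoxy group still on C4 and the silicon-bearing chain still on N6. The step drawn here, read from left to right, is a 1,3-dipolar cycloaddition of an azide to an alkene.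

Where does the geometry come from? The saddle point and the minima on both sides were optimised at B3LYP-D3(BJ)/def2-SVP, and at that saddle point the reacting atoms form a ring of five atoms. Every other level named below is a single point on those geometries. This leaves two questions open. How high is the barrier at each level, and how far does each number stand from the one at the geometry's own level?

Unless something else is named, barriers are counted from the separated molecules and given in electronic energy, in the gas phase, at B3LYP-D3(BJ)/def2-SVP. The climb to the saddle point comes out as a barrier of 15.6 kcal/mol at B3LYP-D3(BJ)/def2-SVP in the gas phase, in electronic energy, above the separated molecules.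

What do the single points give for this saddle point? The one that changes the basis set alone gives a barrier of 20.2 kcal/mol at B3LYP-D3(BJ)/def2-TZVP//B3LYP-D3(BJ)/def2-SVP in the gas phase, in electronic energy, above the separated molecules. With the basis set of the geometry kept and another functional in place, the calculation arrives at a barrier of 15.9 kcal/mol at PBE0-D3(BJ)/def2-SVP//B3LYP-D3(BJ)/def2-SVP in the gas phase, in electronic energy, above the separated molecules. A third functional on that basis set brings a barrier of 20.3 kcal/mol at ωB97X-D/def2-SVP//B3LYP-D3(BJ)/def2-SVP in the gas phase, in electronic energy, above the separated molecules. Two levels remain, and each differs from the geometry's level in both functional and basis set. One of them has a barrier of 22.9 kcal/mol at ωB97M-V/def2-TZVP//B3LYP-D3(BJ)/def2-SVP in the gas phase, in electronic energy, above the separated molecules. The other has a barrier of 22.1 kcal/mol at M06-2X/6-311+G(d,p)//B3LYP-D3(BJ)/def2-SVP in the gas phase, in electronic energy, above the separated molecules.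

What about the far end of the path, the product `CO[C@H]1CN(C[Si](C)(C)C)N=N1`? The geometry's own level assigns the step a -27.6 kcal/mol reaction energy at B3LYP-D3(BJ)/def2-SVP in the gas phase, in electronic energy, between the separate, relaxed molecules of the two sides. The change of basis set alone gives a -21.0 kcal/mol reaction energy at B3LYP-D3(BJ)/def2-TZVP//B3LYP-D3(BJ)/def2-SVP in the gas phase, in electronic energy, between the separate, relaxed molecules of the two sides. The next single point gives a -35.4 kcal/mol reaction energy at PBE0-D3(BJ)/def2-SVP//B3LYP-D3(BJ)/def2-SVP in the gas phase, in electronic energy, between the separate, relaxed molecules of the two sides. After it stands a -34.2 kcal/mol reaction energy at ωB97X-D/def2-SVP//B3LYP-D3(BJ)/def2-SVP in the gas phase, in electronic energy, between the separate, relaxed molecules of the two sides. The two remaining levels give a -30.9 kcal/mol reaction energy at ωB97M-V/def2-TZVP//B3LYP-D3(BJ)/def2-SVP in the gas phase, in electronic energy, between the separate, relaxed molecules of the two sides and a -30.7 kcal/mol reaction energy at M06-2X/6-311+G(d,p)//B3LYP-D3(BJ)/def2-SVP in the gas phase, in electronic energy, between the separate, relaxed molecules of the two sides.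

How far, then, does each barrier stand from that of the geometry's own level? Take the change of basis set alone: set against B3LYP-D3(BJ)/def2-SVP, B3LYP-D3(BJ)/def2-TZVP//B3LYP-D3(BJ)/def2-SVP raises the barrier, counted from the separated molecules, by 4.6 kcal/mol; both barriers are in electronic energy in the gas phase. Next comes the second functional: set against B3LYP-D3(BJ)/def2-SVP, PBE0-D3(BJ)/def2-SVP//B3LYP-D3(BJ)/def2-SVP moves the barrier, counted from the separated molecules, by 0.3 kcal/mol: the two values count as about the same; both barriers are in electronic energy in the gas phase. For the third functional, set against B3LYP-D3(BJ)/def2-SVP, ωB97X-D/def2-SVP//B3LYP-D3(BJ)/def2-SVP raises the barrier, counted from the separated molecules, by 4.7 kcal/mol; both barriers are in electronic energy in the gas phase. Of the two remaining levels, the calculation has this for the one named earlier: set against B3LYP-D3(BJ)/def2-SVP, ωB97M-V/def2-TZVP//B3LYP-D3(BJ)/def2-SVP raises the barrier, counted from the separated molecules, by 7.3 kcal/mol; both barriers are in electronic energy in the gas phase. The list closes with the final level: set against B3LYP-D3(BJ)/def2-SVP, M06-2X/6-311+G(d,p)//B3LYP-D3(BJ)/def2-SVP raises the barrier, counted from the separated molecules, by 6.5 kcal/mol; both barriers are in electronic energy in the gas phase.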